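In `C1[C@@H](C)[C@@]23C(O[C@@H]1[C@H]1Cc4c(c(c[c:1]([O-:7])c4C)CC3)[C@@H]21)=O.[CH3:5][Cl:3]>>[C@]123[C@@H]4c5c(C[C@@H]4[C@@H](OC3=O)C[C@H]2C)c(C)[c:1]([O:7][CH3:5])cc5CC1.[Cl-:3]`, O7 carries the negative charge and sits on the ring carbon C1. One ring neighbour of C1 bears a methyl group and the other bears a hydrogen. In the chloromethane, C5 bears three hydrogens and Cl3. As drawn, O7-C5 forms and C5-Cl3 breaks, and Cl3 stands as chloride in the products. The step is an SN2 attack on an alkyl halide by an aryloxide. How high is the barrier at this one saddle point, and which numbers can stand for it? In which kind of energy is it quoted, and from which zero is it counted? For the answers, the measure is gas-phase electronic energy, from the separate molecules, unless said otherwise. A neural network potential named OrbMol v2 produced both energies and geometries. The step faces a barrier of 4.1 kcal/mol above the separated molecules, in electronic energy. The path was followed from one starting conformer.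

Free energy is the next kind of energy, and it comes with a treatment of the low modes. In the treatment after Grimme, the entropy of each vibration lies between that of a harmonic oscillator and that of a free rotor, the softer the vibration the closer to the rotor, while zero-point energy and enthalpy stay harmonic. For the same saddle point the computation returns a barrier of 16.0 kcal/mol above the separate molecules, in free energy (Grimme's treatment of low modes, at 298 K and 1 atm). Put as a shift, the barrier counted from the separate molecules climbs by 11.9 kcal/mol once free energy replaces electronic energy.

From where, then, is the barrier counted? The substrate and the chloromethane also form a pair at a minimum of its own, and that minimum offers a second zero. On this second zero the step faces a barrier of 13.4 kcal/mol above the complex of both partners, in electronic energy. The electronic barrier is 9.3 kcal/mol higher from the partners' complex than from the separated molecules. The same saddle point and the same zero carry a barrier of 15.4 kcal/mol above the complex of both partners, in free energy. The potential stands in for ωB97M-V/def2-TZVPD.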